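Handed a scheme, a synthetic chemist first sorts out what is joined to what and what has to go. Begin at the reactant end of the path, with both partners whole and every ring bond in place: `COC(=O)[c:2]1nc[cH:9][n:1][n:6]1.CO[C:4]#[CH:7]>>COC(=O)[c:2]1nc[cH:9][c:4](OC)[cH:7]1.[N:1]#[N:6]`. The step drawn here, read from left to right, is a Diels-Alder reaction of a triazine or pyridazine with an alkyne in which dinitrogen leaves in the same kinetic step. From the saddle point the path followed at this level leads down to the aromatic ring and dinitrogen and passes the bicyclic adduct's geometry without stopping at a minimum.

The left-hand partner is a six-membered ring with three nitrogen atoms and a methyl ester on one ring carbon. N1 and N6 are neighbours in that ring. N6 is bonded to C2, which carries the ester group, and N1 is bonded to C9, which carries a hydrogen. The other partner is an alkyne with a methoxy group on C4 and a hydrogen on C7.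

Now read the right-hand side of the arrow. There C2-C7 and C9-C4 are new bonds, and C2-N6 and N1-C9 are lost. N1 and N6 leave as dinitrogen. Two bonds form and two break. C4 and C7, joined by a triple bond on the left, become ring neighbours. What stays behind is a six-membered ring with one nitrogen atom, carrying the ester group and the methoxy group.

That much can be read off the drawing. The rest has to come from the calculation. The setting, unless another is named: electronic energy, B3LYP-D3(BJ)/def2-SVP, the gas phase, with a barrier measured from the complex of the two partners. By bond order is meant the Wiberg bond order in the IAO basis.

Keep an eye on the gaps from C2 to C7 and from C9 to C4, and on the ring bonds C2-N6 and N1-C9: at 2% of the stretch of the path in which the bonds change, the electronic energy at B3LYP-D3(BJ)/def2-SVP in the gas phase is 16.3 kcal/mol above the complex of the two partners, with C2-C7 at 2.47 Å (bond order 0.10), C9-C4 at 2.45 Å (0.10), C2-N6 at 1.35 Å (1.36), N1-C9 at 1.34 Å (1.42).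

How high is the top of the climb? The calculation finds a barrier of 22.6 kcal/mol above the complex of the two partners, in electronic energy at B3LYP-D3(BJ)/def2-SVP in the gas phase. Beside it stands a barrier of 24.7 kcal/mol above the complex of the two partners, in electronic energy at ωB97M-V/def2-TZVP//B3LYP-D3(BJ)/def2-SVP in the gas phase.

Where on the way does the transition state lie? The transition state comes at 16% of the stretch of the path in which the bonds change. How far have the bonds come at that saddle point? Judged by how far the bond changes have come at the transition state, 19% on average (under 40% early, over 60% late), the transition state is early; the per cent of the stretch says where it lies on the way, which is another measure. Of the two new bonds, which has come further there? C9-C4 and C2-C7 are about equally far along at the transition state. And of the two bonds that break? C2-N6 and N1-C9 are about equally far along at the transition state.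

Do the new bonds and the breaking bonds change together or one after the other? Along the path C2-C7 changes before C2-N6, and along the path N1-C9 lags behind C9-C4. On the C2 side of the ring, C2-C7 reaches half of its change at 31% of the stretch of the path in which the bonds change, and C2-N6 reaches half of its change at 63% of that stretch. On the C9 side, C9-C4 reaches half of its change at 28% of that stretch, and N1-C9 reaches half of its change at 68% of that stretch. The path runs in two stages through a single transition state, with no minimum between them.

Look again at C2-N6 and N1-C9, the two bonds that break, and at the new bonds beside them: at 98% of the stretch of the path in which the bonds change, the electronic energy at B3LYP-D3(BJ)/def2-SVP in the gas phase is 74.1 kcal/mol below the complex of the two partners, with C2-C7 at 1.42 Å (bond order 1.31), C9-C4 at 1.41 Å (1.27), C2-N6 at 2.28 Å (0.09), N1-C9 at 2.23 Å (0.12). The path goes on beyond the point at 98% of that stretch: the energy there is still 38.6 kcal/mol above the minimum at the product end of the path. The calculation gives a reaction energy of -112.7 kcal/mol between the minima at the two ends of the path, in electronic energy at B3LYP-D3(BJ)/def2-SVP in the gas phase.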